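Two bonds have to be broken in `COC(=O)[C:4]1=[CH:9][C@@H:5]2[C@@H](c3ncco3)C[C@H:7]1[O:2][C:3]2=O>>COC(=O)[C:4]1=[CH:7]C[C@H](c2ncco2)[CH:5]=[CH:9]1.O=[C:3]=[O:2]`: C5-C3 and C7-O2, which tie the unit of C3 and O2 to the carbon ring, and no pair of separate atoms has to be joined. The reactant is built on a carbon ring of six atoms that holds one double bond. Across this ring runs a link of two atoms: C3, a carbonyl carbon, is attached to C5, and O2, singly bonded to C3, is attached to C7. C5 and C7 each carry one hydrogen. The ring double bond lies between C4 and C9, with C9 next to C5 and C4 next to C7, and C4 bears a methyl ester group. The other ring neighbour of C5 is a carbon with one hydrogen and an oxazole ring, attached through the oxazole carbon that lies between its nitrogen and oxygen; a methylene carbon joins this carbon to C7. C3 and O2 leave as carbon dioxide, in which O2-C3 rises to a double bond. In the carbon ring, C9-C4 drops to a single bond, and C5-C9 and C4-C7 each rise to a double bond, which makes C5 and C7 doubly bonded ring carbons. We have computed 57 reactions of this reaction's class ourselves and counted them into a card (the numbers of one class's reactions, counted together); as drawn, each of them is a retro-Diels-Alder loss of carbon dioxide from the bicyclic adduct of a 2-pyrone and an alkene; they all start from the adduct of 2-pyrone, methyl 2-pyrone-3-carboxylate or methyl 2-pyrone-5-carboxylate, and a monosubstituted alkene. The level is ωB97M-V/def2-TZVP//B3LYP-D3(BJ)/def2-SVP in the gas phase, the energies are electronic, and a barrier counts from the minimum at the reactant end of the path. The barriers on the card centre on a median of 38.5 kcal/mol and, for eight of ten, stay between 35.9 kcal/mol and 39.8 kcal/mol. The card's test on itself: each member is left out in turn and given the median of the others; the mean absolute error is 1.1 kcal/mol, and 81% of the estimates lie within two kcal/mol. Left out in its turn, this reaction is given 38.4 kcal/mol. For this reaction the calculation gives a barrier of 38.5 kcal/mol. The range of eight in ten of the card's barriers has this one inside it. Estimate and calculation lie 0.1 kcal/mol apart, the estimate too low; on the mean the card errs by 1.1 kcal/mol, so this miss is the smaller. At the saddle point, in eight of ten of the card's reactions C5-C3 measures between 1.79 Å and 1.84 Å; the card's estimate is 1.83 Å, the calculated length 1.84 Å; in eight of ten of the card's reactions C7-O2 measures between 2.12 Å and 2.19 Å; the card's estimate is 2.14 Å, the calculated length 2.14 Å.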